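Here is the step as drawn: `C[C:9]([O:1][C@H:3](c1ccccc1)[CH:8]=[CH2:2])=[NH:4]>>C[C:9](=[O:1])[NH:4][CH2:2]/[CH:8]=[CH:3]\c1ccccc1`. The groups around the reacting atoms come first. On the left, C3 carries the phenyl group and one hydrogen, and it is a stereocentre as drawn. It is tied through O1 to C9, and it also bears the vinyl unit, C8 double-bonded to the methylene end C2. C9 carries a methyl group and is double-bonded to N4, which bears one hydrogen. On the right, the phenyl group still sits on C3, but C3 is now an alkene carbon, and the methyl group still sits on C9, now an amide carbon.

As drawn, from left to right, this step is a [3,3]-sigmatropic rearrangement of an allylic imidate to an amide (the Overman type).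

One new bond forms, N4-C2, and one breaks, O1-C3. C9-O1 rises to a double bond, and so does C3-C8. N4-C9 drops to a single bond, and so does C8-C2. The saddle point and the minima on both sides were optimised at B3LYP-D3(BJ)/def2-SVP. In that saddle point, the reacting atoms O1, C9, N4, C2, C8 and C3 form a ring of six atoms, a chair. The two other levels, M06-2X/6-31G(d) and ωB97X-D/def2-SVP, are single points on those geometries.

As someone planning this step, I have three questions. How high is the barrier? How far does that number differ from level to level? What becomes of the reaction energy?

Unless something else is named, an energy here is an electronic energy at B3LYP-D3(BJ)/def2-SVP in the gas phase and a barrier is counted from the reactant at its lowest located minimum. The calculation at the geometry's own level gives a barrier that comes to 34.0 kcal/mol above the reactant at its lowest located minimum, in electronic energy at B3LYP-D3(BJ)/def2-SVP in the gas phase. For the overall change, the same calculation gives a -21.0 kcal/mol reaction energy between the reactant and the product, each at its lowest located minimum, in electronic energy at B3LYP-D3(BJ)/def2-SVP in the gas phase.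

Now for the first single point, which gives a barrier that comes to 41.1 kcal/mol above the reactant at its lowest located minimum, in electronic energy at M06-2X/6-31G(d)//B3LYP-D3(BJ)/def2-SVP in the gas phase. Put against the starting number, going from B3LYP-D3(BJ)/def2-SVP to M06-2X/6-31G(d)//B3LYP-D3(BJ)/def2-SVP, in electronic energy in the gas phase, raises the barrier, counted from the reactant at its lowest located minimum, by 7.1 kcal/mol. For the overall change, this calculation gives a -17.9 kcal/mol reaction energy between the reactant and the product, each at its lowest located minimum, in electronic energy at M06-2X/6-31G(d)//B3LYP-D3(BJ)/def2-SVP in the gas phase.

The second single point gives a barrier that comes to 40.9 kcal/mol above the reactant at its lowest located minimum, in electronic energy at ωB97X-D/def2-SVP//B3LYP-D3(BJ)/def2-SVP in the gas phase. Put against the same starting number, going from B3LYP-D3(BJ)/def2-SVP to ωB97X-D/def2-SVP//B3LYP-D3(BJ)/def2-SVP, in electronic energy in the gas phase, raises the barrier, counted from the reactant at its lowest located minimum, by 6.9 kcal/mol. The overall change in this calculation comes out as a -21.7 kcal/mol reaction energy between the reactant and the product, each at its lowest located minimum, in electronic energy at ωB97X-D/def2-SVP//B3LYP-D3(BJ)/def2-SVP in the gas phase.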